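The forecaster thought this was a ring that would open into a chain: `CCO[C@H:9]1[C:5](=O)[C:3](C)=[C:4]1C>>CCO/[CH:9]=[C:4](\C)[C:3](C)=[C:5]=O`. The step drawn here, read from left to right, is an electrocyclic ring opening of a cyclobutenone to a vinylketene.

Reading the drawing for my own notes. The reactant has a four-membered ring. Its ring atoms run C9, C5, C3, C4 and back to C9. C9 carries the ethoxy group and one hydrogen, C5 is the carbonyl carbon, and C3 and C4 each carry a methyl group. C3 and C4 share the ring double bond. On the right-hand side C5-C9 breaks and the ring is gone. C5-C3 rises to a double bond, so C5 ends up with two double bonds, one to oxygen and one to C3. C4-C9 rises to a double bond, and C3-C4 drops to a single bond. The ethoxy group stays on C9, which now bears one hydrogen and sits in a new alkene.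

Now the forecast. The forecaster reasoned from the substituents. It reasoned that the ethoxy group would turn outward as the ring opened. The forecaster argued that the oxygen lone pair would then mix with the breaking bond and with the growing pi system. That mixing should lower the barrier against the unsubstituted ring or against inward turning. The carbonyl was thought to lower it further. The two methyl groups were expected to give mild help and mostly ride along. The forecaster concluded that the barrier should be clearly beneath that of a simple ring of this kind. For the geometry it expected the breaking bond to be stretched and still partly intact. It pictured the two ends of that bond twisted partway. It expected the saddle point to sit roughly midway along the path.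

On to the calculation, starting with the shape of the route. The path has a single stage. The saddle point on it has a single imaginary frequency of 523i cm-1.

How far has the breaking bond gone at the top? The optimised structures have C5-C9 measuring 1.57 Å at the reactant end of the path and C5-C9 measuring 2.11 Å at the transition state. The forecast of 2.15 Å for C5-C9 came out 0.04 Å too long, which counts as a hit.

Next, all four changing bonds at once. By bond order is meant the Wiberg bond order in the IAO basis, by charge the IAO charge, at B3LYP-D3(BJ)/def2-SVP. The optimised saddle point carries a C5-C9 bond order of 0.39 at the transition state and a C5-C3 bond order of 1.36. Beside these stand a C4-C9 bond order of 1.31 and a C3-C4 bond order of 1.32. C5-C9 stands at 59% of its change in bond order.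

Where on the path does this put the saddle point? The blind forecast that the transition state would be central holds: the saddle point is central.

Charges on the two carbons of the breaking bond are worth a note as well. The path opens with a charge of 0.34 e on C5 at the reactant end of the path and a charge of 0.04 e on C9. The top of the path has a charge of 0.34 e on C5 at the transition state and a charge of -0.02 e on C9.

Energies now. Unless something else is named, an energy here is an electronic energy at ωB97M-V/def2-TZVP on geometries from B3LYP-D3(BJ)/def2-SVP in the gas phase, and a barrier is counted from the reactant at its lowest located minimum. The balance between the two sides of the drawing comes out as a reaction energy of 4.1 kcal/mol in electronic energy between the separate, relaxed molecules of the two sides at ωB97M-V/def2-TZVP//B3LYP-D3(BJ)/def2-SVP in the gas phase.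

A note on the surrounding medium, for later use. Going from the gas phase to a conductor-like polarizable continuum model of toluene at B3LYP-D3(BJ)/def2-SVP, in electronic energy, moves the barrier, counted from the reactant at its lowest located minimum, by 0.6 kcal/mol, which counts as about the same. Going from the gas phase to a conductor-like polarizable continuum model of acetonitrile at B3LYP-D3(BJ)/def2-SVP, in electronic energy, raises the barrier, counted from the reactant at its lowest located minimum, by 1.2 kcal/mol.

The height of the barrier comes last, method by method. The barrier in electronic energy above the reactant at its lowest located minimum in the gas phase, always with the saddle point and the minima on both sides as optimised at B3LYP-D3(BJ)/def2-SVP, comes to 24.0 kcal/mol at B3LYP-D3(BJ)/def2-SVP, 24.5 kcal/mol at B3LYP-D3(BJ)/6-31G(d), 22.8 kcal/mol at B3LYP-D3(BJ)/def2-TZVP, 28.7 kcal/mol at ωB97X-D/def2-SVP and 27.4 kcal/mol at ωB97M-V/def2-TZVP. The blind forecast of 25.0 kcal/mol for the barrier in electronic energy above the reactant at its lowest located minimum at ωB97M-V/def2-TZVP//B3LYP-D3(BJ)/def2-SVP in the gas phase came out 2.4 kcal/mol too low.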